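Which bonds have to be made and broken in `C[CH2:3][C@H:8](CC=O)[N+:6](C)(C)[O-:9]>>C/[CH:3]=[CH:8]/CC=O.C[N:6](C)[OH:9]`, and what are the molecules on each side of the step?

The step drawn here, read from left to right, is a Cope elimination.

H3-O9 is the bond to be made, and H3-C3 and C8-N6 are the two bonds to be broken. The left side holds one molecule, `C[CH2:3][C@H:8](CC=O)[N+:6](C)(C)[O-:9]`, an amine oxide. Its nitrogen N6 carries a formal positive charge and its oxygen O9 a formal negative charge, and the bond between these two atoms is drawn single. N6 is a four-coordinate centre bearing O9, C8 and two methyl groups. C8 is a stereocentre as drawn, and beyond C3 and N6 it bears a methylene group that leads to an aldehyde group. C3 is a methylene carbon carrying a methyl group, and H3 is one of its two hydrogens. The right side holds two molecules. One of them, `C/[CH:3]=[CH:8]/CC=O`, is an unsaturated aldehyde: C3-C8 rises to a double bond, drawn trans, and C8 is no longer a stereocentre. The other, `C[N:6](C)[OH:9]`, is a neutral hydroxylamine with two methyl groups on N6 and with the former H3 on O9, and neither N6 nor O9 carries a formal charge in it.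

In this class one molecule becomes two; a single level serves throughout, B3LYP-D3(BJ)/def2-SVP in the gas phase, for geometries and harmonic frequencies too; for both reaction energies the reactant side's energy is taken off the product side's: a difference between the separate, relaxed molecules of the two sides; free energies are for ideal gases at 298.15 K, each species at 1 atm; the entropy term of a correction is minus that temperature times the change of entropy, so a loss of entropy gives it a plus sign. For this step the calculation gives a reaction energy of 6.5 kcal/mol in electronic energy and of -12.8 kcal/mol in free energy: its correction is -19.3 kcal/mol. The entropy term alone comes to -15.7 kcal/mol: two molecules move and turn freely where one did, and what was vibration is now free motion; the remaining -3.6 kcal/mol of the correction comes from zero-point energy and thermal enthalpy. Class aside, over 8,900 computed steps in which one molecule becomes two, none larger than 27 non-hydrogen atoms, the median of the corrections is -15.2 kcal/mol and four in five fall between -17.1 kcal/mol and -13.4 kcal/mol; a step of an unknown class can go by the rule by the count of molecules: take 15.2 kcal/mol off its electronic reaction energy, with a margin of 1.9 kcal/mol. The margin is too narrow for some kinds of splitting, though, which take off about 18 kcal/mol. For the 86 steps counted in this class alone the correction has a median of -17.2 kcal/mol and spans -18.5 kcal/mol to -16.3 kcal/mol in four cases of five; the step told here stands under that range. The class's rule gives a further step's reaction energy in free energy as its electronic reaction energy less 17.2 kcal/mol, and its margin is 1.3 kcal/mol, that range's farthest reach from its median, which covers at least four in five of the counted steps; the margins told here describe the correction's spread, not the reaction energy's accuracy. For this step the estimate by the count of molecules is -8.7 kcal/mol, the computed value -12.8 kcal/mol: 4.1 kcal/mol away, outside the count's margin of 1.9 kcal/mol. The class's rule, worked likewise: 6.5 kcal/mol less 17.2 kcal/mol gives -10.7 kcal/mol, and that lies 2.1 kcal/mol from the computed -12.8 kcal/mol, outside the class's margin of 1.3 kcal/mol; of the two the class's rule lands nearer.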